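I start with what stays put. Both reactions use the same dipole, `[CH2:7]=[N+:6]([O-:2])c1ccccc1`, with its phenyl group on N6 and its oxygen O2 at one end and its methylene carbon C7 at the other. Both also add a terminal alkene across those two ends, drawn here for the methyl member: `c1ccc([N+:6](=[CH2:7])[O-:2])cc1.C[CH:5]=[CH2:4]>>C[C@@H:5]1[CH2:7][N:6](c2ccccc2)[O:2][CH2:4]1`. I read off the drawing. Two bonds form, C7-C5 and O2-C4. C7-N6 and C5-C4 each drop to a single bond. The product ring has five atoms: O2, N6, C7, C5 and C4.

Now the one change. The methyl group on C5 gives way to a trifluoromethyl group, and the alkene becomes `FC(F)(F)[CH:5]=[CH2:4]`. C5 gains a bond in the reaction, so the change sits directly on a reacting atom. C4, the methylene end of the alkene, carries the same atoms in both.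

That leaves me with three questions. How high is each barrier? What happens at the new bond on C5? What happens at the other new bond, on C4?

I settle how to read the energies: unless the sentence names something else, read every energy as electronic energy at ωB97M-V/def2-TZVP on geometries from B3LYP-D3(BJ)/def2-SVP in the gas phase and every barrier as measured from the separated molecules. On to the barriers. The calculation finds that from the methyl member to the trifluoromethyl member the barrier in electronic energy above the separated molecules at ωB97M-V/def2-TZVP//B3LYP-D3(BJ)/def2-SVP in the gas phase goes down by 5.5 kcal/mol, from 11.3 kcal/mol to 5.8 kcal/mol.

Next I look at the two transition states. The group stands on C5. The bond to ask about is C7-C5. How long is it in each member? C7-C5 at the transition state of the trifluoromethyl member, 2.23 Å, is longer than that bond at the transition state of the methyl member, 2.18 Å.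

Now the other end of the alkene. The bond to ask about is O2-C4. How long is that one? O2-C4 at the transition state of the trifluoromethyl member, 2.10 Å, is shorter than that bond at the transition state of the methyl member, 2.20 Å.

Lengths are one measure, and bond orders are another. I pin those down too: the bond orders are of Wiberg's kind, in the IAO basis, at B3LYP-D3(BJ)/def2-SVP. Which new bond has come further in the trifluoromethyl member? O2-C4 and C7-C5 are about equally far along at the transition state of the trifluoromethyl member. I set the members side by side: the two members are about the same in the share of its change in bond order that C7-C5 has made and the share of its change in bond order that O2-C4 has made, all at the transition state. And where on the path do the two saddle points stand? The transition state is early in both members.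

Where does each path end? As computed, the reaction energy in electronic energy between the separate, relaxed molecules of the two sides at ωB97M-V/def2-TZVP//B3LYP-D3(BJ)/def2-SVP in the gas phase for the methyl member, -38.1 kcal/mol, is higher than that for the trifluoromethyl member, -40.7 kcal/mol.

I also take both barriers from the geometry calculation itself. There, the barrier in electronic energy above the separated molecules at B3LYP-D3(BJ)/def2-SVP in the gas phase for the methyl member, 5.4 kcal/mol, is higher than that for the trifluoromethyl member, -0.4 kcal/mol.

Does the O2-C4 distance at the transition state go along with the barrier here?

In this pair the lower barrier in electronic energy above the separated molecules at ωB97M-V/def2-TZVP//B3LYP-D3(BJ)/def2-SVP in the gas phase goes with the shorter O2-C4 distance at the transition state.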